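`COC(=O)C[N+:1](=[CH2:8])[O-:5].C[C:3]#[C:2]C>>COC(=O)C[N:1]1[CH2:8][C:3](C)=[C:2](C)[O:5]1`

`c1ccc([N+:1](=[CH2:8])[O-:5])cc1.C[C:3]#[C:2]C>>C[C:3]1=[C:2](C)[O:5][N:1](c2ccccc2)[CH2:8]1`

The two reactions drawn here belong to one class: read from left to right, each is a 1,3-dipolar cycloaddition of a nitrone to an alkyne.

The single change between the two structures is the group on N1. In the (methoxycarbonyl)methyl member, N1 bears a methylene carbon that carries a methyl ester; in the phenyl member, N1 bears a benzene ring through one of its carbons. The group is bonded directly to N1 and stands one bond from C8 and O5, the two nitrone atoms that gain a new bond. Each nitrone has the same core: N1, formally positive, is double-bonded to the methylene carbon C8 and single-bonded to O5, which bears the formal negative charge. The partner in both reactions is an alkyne whose triple bond joins C2 and C3, each with a methyl group. Two bonds form: C8-C3 and O5-C2. The C8-N1 bond drops to a single bond, the C3-C2 bond drops to a double bond, and no bond breaks as drawn. Each product is a neutral five-membered ring running N1, C8, C3, C2, O5 and back to N1, with a methyl group on each of C3 and C2 and the varied group still on N1.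

Both levels use one set of geometries, optimised at B3LYP-D3(BJ)/def2-SVP; which barrier is the lower is said only for gaps over 1.0 kcal/mol; a barrier means, for both members, the height above the separated molecules; the kind of energy and the medium stay the same throughout: electronic energy, in the gas phase.

At B3LYP/def2-SVP one finds a barrier of 16.5 kcal/mol for the (methoxycarbonyl)methyl member and of 14.4 kcal/mol for the phenyl member; between the two lies a gap of 2.1 kcal/mol, the phenyl member being the lower.

At B3LYP-D3(BJ)/def2-SVP, the (methoxycarbonyl)methyl member has a barrier of 6.6 kcal/mol and the phenyl member one of 7.4 kcal/mol; at 0.8 kcal/mol apart the two are too close to call.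

Set against B3LYP/def2-SVP, B3LYP-D3(BJ)/def2-SVP moves the (methoxycarbonyl)methyl member's barrier by -9.9 kcal/mol and the phenyl member's by -7.0 kcal/mol; with its sign, as the phenyl member's barrier less the (methoxycarbonyl)methyl member's, the gap reads -2.1 kcal/mol and then +0.8 kcal/mol: a move of 2.9 kcal/mol.

For the 334 pairs counted in this class, which 339 reactions make up, the same change of level moves a barrier by 7.4 kcal/mol in the median and a pair's gap by 0.6 kcal/mol, sizes without sign; eight of ten gaps move by 1.1 kcal/mol or less; where the gap is called at B3LYP/def2-SVP, in 221 pairs, the order holds at B3LYP-D3(BJ)/def2-SVP in 190, turns in 2 and is too close to call in 29; this pair is among those counted.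

For a further pair of this class, the gap at B3LYP/def2-SVP carries over to B3LYP-D3(BJ)/def2-SVP as it is, within 1.1 kcal/mol in eight cases of ten; the barriers themselves move at least twice as far: 7.4 kcal/mol in the median against 0.6 kcal/mol; the 1.1 kcal/mol comes from the spread of the gaps' moves and says nothing of the error of either level.

The gap of this pair moves by 2.9 kcal/mol, which lies beyond the 1.1 kcal/mol that covers eight cases of ten; and the order that is called at B3LYP/def2-SVP cannot be called at B3LYP-D3(BJ)/def2-SVP.

How often such an estimate holds was counted on some computed cases of the class; for further cases it may hold less often.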